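`C[C@@H:8]1[CH:9]=[C:5](C(F)(F)F)[CH2:3][C:2]1=[O:4]`

The forecaster thought of the carbonyl carbon straight away: it pictured C2 between two saturated ring carbons, C3 and C8, with the double bond on the opposite side of the ring. The step under discussion is drawn as `C[C@@H:8]1[CH:9]=[C:5](C(F)(F)F)[CH2:3][C:2]1=[O:4]>>C/[CH:8]=[CH:9]\[C:5](C(F)(F)F)=[CH2:3].[C-:2]#[O+:4]`. As drawn, from left to right, this step is a cheletropic loss of carbon monoxide from a cyclic ketone to a diene.

Reading the drawing atom by atom settles what has to change. The ring has five atoms: C2, C3, C5, C9 and C8. C8 bears a methyl group, C5 bears the trifluoromethyl group, and C3 is a methylene carbon. C8-C2 and C3-C2 both break. C2 and O4 leave as carbon monoxide, `[C-]#[O+]`, and the other four ring carbons end as the diene `[CH2:3]=[C:5](/[CH:9]=[CH:8]\C)C(F)(F)F`. In that chain C8-C9 rises to a double bond, C5-C3 rises to a double bond, and C9-C5 drops to a single bond. The methyl group stays on C8 and the trifluoromethyl group stays on C5.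

From these structures the forecaster reasoned that both bonds to C2 would stretch in one motion. It argued that two carbon-carbon single bonds would have to lengthen before the gain in conjugation and in the carbon-oxygen triple bond could be felt. The forecaster judged that the barrier would be that of an unassisted step. It expected the methyl group to take a little off that barrier and the trifluoromethyl group to leave it nearly unchanged.

The forecaster expected the two breaking bonds to differ. It reasoned that stretching C8-C2 would put partial radical or cation-like character on a secondary centre, and that the methyl group would stabilise that character. The forecaster thought that the trifluoromethyl group on C5 would oppose such character on the C3 side and keep C3-C2 more intact. It expected C8-C2 to be clearly the longer bond at the saddle point, and C3-C2 the shorter one. The forecaster concluded that the transition state would be central, reasoning from bonds stretched only part of the way and a step close to thermoneutral.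

Geometry comes next. The optimised ring has C8-C2 measuring 1.54 Å at the reactant end of the path and C3-C2 measuring 1.53 Å. On the methyl-bearing side, the calculation has C8-C2 measuring 2.14 Å at the transition state. The forecast of 2.32 Å for C8-C2 was 0.18 Å too long. The methylene side shows C3-C2 measuring 2.16 Å. The forecast of 2.12 Å for C3-C2 was 0.04 Å too short, which counts as a hit. C8-C2 at the transition state, 2.14 Å, and C3-C2, 2.16 Å, are about the same.

The lengths leave open how far the bonding has moved. The bond orders are of Wiberg's kind, in the IAO basis and the charges are IAO charges, at B3LYP-D3(BJ)/def2-SVP. The two ring bonds to the carbonyl carbon carry a bond order of 0.38 for C8-C2 at the transition state and a bond order of 0.38 for C3-C2. In the chain of four carbons the calculation finds a bond order of 1.40 for C8-C9, a bond order of 1.40 for C5-C3 and a bond order of 1.40 for C9-C5. The departing fragment has a bond order of 2.28 for C2-O4. The path has a single stage, and along the path C3-C2 and C8-C2 change together. C3-C2 and C8-C2 are about equally far along at the transition state. On average the two breaking bonds stand at 60% of their change in bond order at the transition state. The blind forecast that the transition state would be central does not hold: the saddle point is late.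

Charge at the carbonyl carbon is the next matter, and the computed values pair C2 with a charge of 0.39 e at the reactant end of the path with C2 with a charge of 0.20 e at the transition state.

The energies remain. The level is M06-2X/def2-TZVP//B3LYP-D3(BJ)/def2-SVP in the gas phase and the energies are given in electronic energy, unless something else is named; a barrier is counted from the minimum at the reactant end of the path. For the overall change the calculation arrives at a reaction energy in electronic energy between the minima at the two ends of the path at M06-2X/def2-TZVP//B3LYP-D3(BJ)/def2-SVP in the gas phase that comes to 22.9 kcal/mol. At this level, in electronic energy, the step is further uphill than the forecaster's guess of close to thermoneutral. What is left is the height of the climb. The barrier in electronic energy above the minimum at the reactant end of the path in the gas phase, always with the saddle point and the minima on both sides as optimised at B3LYP-D3(BJ)/def2-SVP, comes to 56.6 kcal/mol at B3LYP-D3(BJ)/def2-SVP, 52.8 kcal/mol at B3LYP-D3(BJ)/def2-TZVP, 59.4 kcal/mol at ωB97M-V/def2-TZVP, 62.0 kcal/mol at ωB97X-D/6-311+G(d,p) and 56.8 kcal/mol at M06-2X/def2-TZVP. The blind forecast of 50.0 kcal/mol for the barrier in electronic energy above the minimum at the reactant end of the path at M06-2X/def2-TZVP//B3LYP-D3(BJ)/def2-SVP in the gas phase was 6.8 kcal/mol too low.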